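Start with the groups on and next to the reacting atoms in `CCC[C:8](=[C:4]=[O:6])[C:5](C)=[O:7].C1C[C:1](=[O:3])C1>>CCC[C:8]1=[C:5](C)[O:7][C:1]2(CCC2)[O:3][C:4]1=[O:6]`. As drawn, from left to right, this step is a [4+2] cycloaddition of an alpha-oxoketene with a carbonyl compound to a 1,3-dioxin-4-one.

In the open-chain partner, `CCC[C:8](=[C:4]=[O:6])[C:5](C)=[O:7]`, C8 is the substituted end of the ketene: it carries a propyl chain and is double-bonded to C4, and C4 is in turn double-bonded to O6. C8 also carries an acetyl group, whose carbonyl carbon C5 bears a methyl group and is double-bonded to O7. The other partner, `C1C[C:1](=[O:3])C1`, is cyclobutanone. Its carbonyl carbon C1 is double-bonded to O3 and is a member of the four-membered ring. C1 bears no hydrogen, and its two ring neighbours are methylene groups.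

Two bonds form, and each joins the open-chain partner to the ketone. O7-C1 forms between the acetyl oxygen and the carbonyl carbon of cyclobutanone. C4-O3 forms between the central ketene carbon and the carbonyl oxygen of cyclobutanone. No bond breaks as drawn. C1-O3 drops to a single bond, O7-C5 drops to a single bond and C8-C4 drops to a single bond, while C5-C8 rises to a double bond.

New in `CCC[C:8]1=[C:5](C)[O:7][C:1]2(CCC2)[O:3][C:4]1=[O:6]` is a six-membered ring holding two oxygens. C1 now bears O7 and O3 and remains in the four-membered ring, making it a spiro carbon shared by both rings. C4 is now the carbonyl carbon of an ester group, and the ring double bond joins C8, with its propyl chain, to C5, with its methyl group.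

Gas phase, electronic energies, barriers from the separated molecules; the geometries come from B3LYP-D3(BJ)/def2-SVP. The barrier of this step: 8.0 kcal/mol at M06-2X/def2-TZVP; 6.3 kcal/mol at ωB97M-V/def2-TZVP; the move, -1.7 kcal/mol. In its class, 43 steps computed alike, the same change comes to -1.6 kcal/mol in the median and to between -2.1 kcal/mol and -1.3 kcal/mol in eight of ten: this step lies inside that span. In eight of ten or more of these steps the class's median, added to the barrier at M06-2X/def2-TZVP, gave the barrier at ωB97M-V/def2-TZVP to within 0.5 kcal/mol: on a next step of the class computed alike allow for that much. On this step itself 8.0 kcal/mol with the median added gives 6.4 kcal/mol, 0.1 kcal/mol from the 6.3 kcal/mol at ωB97M-V/def2-TZVP: within that allowance.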